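The reaction `C[C-:5]([CH:9]=[CH2:1])[N+:7]#[C:2]c1ccc([N+](=O)[O-])cc1>>C[C:5]1=[CH:9][CH2:1][C:2](c2ccc([N+](=O)[O-])cc2)=[N:7]1` has one bond to make, C2-C1, and none to break outright. C2 carries the nitrophenyl ring and is drawn triple-bonded to N7. C1 is the methylene end of the vinyl group on C5, and C9 is the vinyl carbon between them. C5 also bears a methyl group and the formal negative charge, while the formal positive charge stands on N7. Read along the chain, the atoms run C1, C9, C5, N7, C2, so the two ends of this five-atom chain are the atoms that meet. The remaining drawn changes go with that one new bond. C9-C1 drops to a single bond, C5-C9 rises to a double bond, and C2-N7 is drawn triple on the left and double on the right. The product holds a five-membered ring with one nitrogen atom. In it, C2 is bonded to N7, C1 and the nitrophenyl ring, and C5 is bonded to N7, C9 and the methyl group. The formal charges of the reactant are gone on the right-hand side. The methyl group and the nitrophenyl ring are drawn alike on both sides.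

The step drawn here, read from left to right, is a 1,5-electrocyclisation of a C-vinyl nitrile ylide.

The path is now followed from the reactant end to the product end. For the energies along it, the level is B3LYP-D3(BJ)/def2-SVP in the gas phase, the energies are given in electronic energy and a barrier is counted from the minimum at the reactant end of the path, unless something else is named. Bond orders are Wiberg bond orders in the IAO basis. The path runs in one stage.

How far apart do C2 and C1 stand on the way up? 25% of the way along the stretch of the path in which the bonds change, the electronic energy at B3LYP-D3(BJ)/def2-SVP in the gas phase lies 10.2 kcal/mol above the minimum at the reactant end of the path; C2-C1 measures 2.55 Å (bond order 0.23).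

Where does the transition state lie? The transition state comes at 33% of the stretch of the path in which the bonds change.

How high does the path go there? The calculation gives a 10.7 kcal/mol barrier in electronic energy above the minimum at the reactant end of the path at B3LYP-D3(BJ)/def2-SVP in the gas phase, and beside it stands a 7.1 kcal/mol barrier in electronic energy above the minimum at the reactant end of the path at ωB97M-V/def2-TZVP//B3LYP-D3(BJ)/def2-SVP in the gas phase.

How far has the forming bond come at the saddle point? Early or late is judged here by the bond order: the forming bond has come 25% of its way at the transition state (early under 40%, late over 60%), which makes it early; the place on the way, in per cent of the stretch, is a second measure.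

Where does C2-C1 reach the middle of its change? C2-C1 reaches half of its change at 51% of the stretch of the path in which the bonds change.

What does C2-C1 measure at a point on the product side of the saddle? 74% of the way along the stretch of the path in which the bonds change, the electronic energy at B3LYP-D3(BJ)/def2-SVP in the gas phase lies 8.4 kcal/mol below the minimum at the reactant end of the path; C2-C1 measures 1.96 Å (bond order 0.80).

The point at 74% of that stretch is not the path's end: its energy stands 37.2 kcal/mol above the minimum at the product end of the path. The step carries a -45.6 kcal/mol reaction energy in electronic energy between the minima at the two ends of the path at B3LYP-D3(BJ)/def2-SVP in the gas phase. B3LYP-D3(BJ)/def2-SVP puts this step's reaction energy too high: on the same geometries ωB97M-V/def2-TZVP gives -55.4 kcal/mol.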